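Eyes on the board, everyone, here is today's step: `c12ocnc2ccc(Nc2[c:5]([O-:1])c(ncn2)-c2ccc(C)cc2)c1.[CH3:8][Cl:4]>>[c:5]1([O:1][CH3:8])c(Nc2cc3c(cc2)nco3)ncnc1-c1ccc(cc1)C.[Cl-:4]`. The forecaster thought at once of O1 attacking the methyl carbon C8 from the side opposite the chlorine. As drawn, the step is an SN2 attack on an alkyl halide by an aryloxide. Now read the drawing with me. In the reactants, O1 carries the negative charge and stands on C5 of a ring with two nitrogens, and C8 bears Cl4. In the products, O1-C8 is a new bond, C8-Cl4 is lost, and the chlorine is a chloride ion. Let us call the oxide the substrate and its partner the chloromethane.

What kind of attacker did the forecaster see in this oxygen? The forecaster judged O1 a poor nucleophile for an oxygen anion. It reasoned that the charge would spread into C5 and the pyrimidine ring, with the two ring nitrogens pulling density hard. The forecaster reasoned that the aryl group and the amine substituent would give the charge further room, but it was mistaken about the amine, a π donor that cannot take up the charge by resonance. It expected the neighbouring amine hydrogen to reach O1 within the molecule. The forecaster reasoned that this contact would be partly lost as oxygen committed to carbon. What would all of that do to the barrier? The forecaster expected this delocalised oxide to face a higher barrier than an ordinary phenoxide.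

And what did you hear about the geometry? The forecaster reasoned that a weakly basic oxide should give a transition state between central and somewhat late. It expected C8-Cl4 to be stretched clearly beyond its normal length. It expected O1-C8 to remain well above its final length.

Now we turn to the calculation. Behind both geometries and energies stands OrbMol v2 (a neural network potential). Keep in mind the setting: gas-phase electronic energy, with barriers counted from the two partners' complex, where nothing else is named.

So how high is the climb? The calculation yields a 19.8 kcal/mol barrier, and the blind forecast of 19.0 kcal/mol for the barrier proved 0.8 kcal/mol too low. The path began from one initial conformer.

What shape does the saddle point have? The optimised structure has an angle O1-C8-Cl4 of 179° in the transition structure. Before we go on to the bonds, one definition: GFN2-xTB provided charges and Wiberg bond orders. How far have the bonds changed? There you read an O1-C8 bond order of 0.49 at the saddle point and a C8-Cl4 bond order of 0.37. Beside them stands a C5-O1 bond order of 1.25. Where has the charge gone? The substrate has given up charge at the saddle point, and the chloromethane has taken up charge at the saddle point.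

Now for the lengths. Concerning the new bond, you find O1-C8 at 1.44 Å at the path's end. Against that stands O1-C8 at 1.89 Å at the saddle point, and the guess of 1.92 Å for O1-C8 ended up 0.03 Å too long. Turn to the bond that breaks, where the computation gives C8-Cl4 at 1.80 Å at the start of the path. Opposite it stands C8-Cl4 at 2.38 Å in the transition state, and the guess of 2.20 Å for C8-Cl4 ended up 0.18 Å too short. The potential was fitted to ωB97M-V in def2-TZVPD.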